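Which bonds have to change in `CO[C@@H:2](C)/[CH:9]=[CH:1]\[CH:8]=[CH2:7]>>CO/[C:2](C)=[CH:9]/[CH:1]=[CH:8]\[CH3:7]`, and what barrier does the step have?

The bond to be made is H2-C7, and the bond to be broken is H2-C2. The step drawn here, read from left to right, is a [1,5]-sigmatropic hydrogen shift.

Start with the molecule on the left. It is an open chain of six carbons, and no ring stands anywhere in it. One end of the chain is a methylene carbon, C7, doubly bonded to C8. C8 is singly bonded to C1, and C1 is doubly bonded to C9. These four carbons form a conjugated diene, and the double bond between C9 and C1 is drawn cis, with C2 and C8 on the same side. C9 is singly bonded to C2, a saturated carbon and a stereocentre as drawn. C2 carries four different things: H2, a methoxy group, a methyl group and C9. C8, C1 and C9 each bear one hydrogen, and C7 bears two.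

H2 leaves C2 and ends on C7, at the other end of the five-carbon stretch C2, C9, C1, C8, C7. In the same step, C2-C9 rises to a double bond, C1-C8 rises to a double bond, C9-C1 drops to a single bond and C8-C7 drops to a single bond.

The product is a new conjugated diene with its double bonds at C2-C9 and C1-C8. C2 is now an enol ether carbon bearing the methoxy and methyl groups, and its stereocentre is gone. C7 is a new methyl group holding the former H2. As drawn, C9 and C7 stand cis on the C1-C8 double bond, and the methoxy group stands trans to C1 on the C2-C9 double bond.

Geometries from B3LYP-D3(BJ)/def2-SVP; on them electronic energies in the gas phase, barriers from the reactant at its lowest located minimum. Between M06-2X/def2-TZVP and ωB97M-V/def2-TZVP this step's barrier moves by +0.1 kcal/mol: from 37.0 kcal/mol to 37.1 kcal/mol. Among the 502 steps of its class computed alike the median move is +0.2 kcal/mol; between -0.4 kcal/mol and +1.0 kcal/mol lie eight of ten: this step lies inside that span. A small median move, +0.2 kcal/mol: on a next step of this class computed alike allow for 0.8 kcal/mol around the barrier at M06-2X/def2-TZVP with the median added: so near the sum came to the barrier at ωB97M-V/def2-TZVP in eight of ten or more of these steps. Held against this step: the sum, 37.2 kcal/mol, lies 0.1 kcal/mol from the barrier at ωB97M-V/def2-TZVP, 37.1 kcal/mol: inside the allowance.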